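`C[C@@:5]12CC[C@@H:6]([CH:9]=[N:3]1)[N:7]=[N:2]2>>C[C:5]1=[N:3][CH:9]=[CH:6]CC1.[N:7]#[N:2]`

`CC(=O)N(C)[C@H]1C[C@@:5]2(C)[N:3]=[CH:9][C@@H:6]1[N:7]=[N:2]2>>CC(=O)N(C)[C@H]1C[C:5](C)=[N:3][CH:9]=[CH:6]1.[N:7]#[N:2]`

Read from left to right, both reactions drawn here are of one class: each is a retro-Diels-Alder loss of dinitrogen from the bridged adduct of an azine and an alkene or allene.

One change separates the two structures: a ring carbon bonded to C6 carries a hydrogen in the hydrogen member and an acetyl(methyl)amino group in the acetyl(methyl)amino member. The group is attached through its nitrogen, which also bears a methyl and an acetyl. Its carbon has no bond that breaks on the drawing, so the group sits next to a reacting atom, C6, and not on one. Everything else is common to both members. Each reactant is a bicycle with two bridgeheads, C5 and C6, joined by three bridges. One is N2 and N7, linked by a double bond, with N2 on C5 and N7 on C6. Another is N3 and C9, also linked by a double bond, with N3 on C5 and C9 on C6. The third is a chain of two carbons. C5 bears a methyl. Two bonds break, C5-N2 and N7-C6, and no new bond forms between separate atoms. C5-N3 rises to a double bond, C6-C9 rises to a double bond, and C9-N3 drops to a single bond. N2-N7 becomes a triple bond. The products are dinitrogen and a six-membered ring with one nitrogen and two double bonds, which keeps the methyl and, in the acetyl(methyl)amino member, the group.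

Each structure is the one optimised at B3LYP-D3(BJ)/def2-SVP, whatever the level of its energy; both members' barriers are counted from the reactant at its lowest located minimum; electronic energy and the gas phase apply to every barrier here; which barrier is the lower is said only for gaps over 1.0 kcal/mol. The hydrogen member comes to a barrier of 7.1 kcal/mol at B3LYP-D3(BJ)/def2-SVP, the acetyl(methyl)amino member to one of 6.5 kcal/mol; at 0.6 kcal/mol apart the two are too close to call. The hydrogen member's barrier stands at 10.8 kcal/mol and the acetyl(methyl)amino member's at 9.6 kcal/mol at ωB97M-V/def2-TZVP, a gap of 1.2 kcal/mol with the acetyl(methyl)amino member as the lower. Between B3LYP-D3(BJ)/def2-SVP and ωB97M-V/def2-TZVP the two barriers move by +3.7 kcal/mol (the hydrogen member) and +3.1 kcal/mol (the acetyl(methyl)amino member): the gap (the acetyl(methyl)amino member's barrier less the hydrogen member's) goes from -0.6 kcal/mol to -1.2 kcal/mol and so moves by 0.6 kcal/mol. Across 416 counted pairs of 385 reactions in this class, 3.4 kcal/mol is the median size of a barrier's move and 0.2 kcal/mol that of a gap's; eight of ten gaps move by 0.4 kcal/mol or less; 71 of the pairs have a gap that is called at B3LYP-D3(BJ)/def2-SVP: at ωB97M-V/def2-TZVP the order is kept in 56 of these, turned round in none and too close to call in 15; this pair is among those counted. As for a further pair of this class, the gap at B3LYP-D3(BJ)/def2-SVP stands for the gap at ωB97M-V/def2-TZVP, give or take 0.4 kcal/mol in eight cases of ten; a barrier by itself moves by 3.4 kcal/mol in the median, at least twice as far as a gap (0.2 kcal/mol); the 0.4 kcal/mol comes from the spread of the gaps' moves and says nothing of the error of either level. For this pair the gap's move is 0.6 kcal/mol: beyond the 0.4 kcal/mol that covers eight cases of ten; and an order that cannot be called at B3LYP-D3(BJ)/def2-SVP is called at ωB97M-V/def2-TZVP: the lower barrier is the acetyl(methyl)amino member's.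

How often such an estimate holds was counted on some computed cases of the class; for further cases it may hold less often.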